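A: Start with what sits on the reacting atoms in `CC(C)[C@@:1]([C:6](C)=[O:8])([O-:7])[CH:9](C)C>>CC(C)[C:1]([C@:6](C)([O-:8])[CH:9](C)C)=[O:7]`. C1 carries the negatively charged oxygen O7 and two isopropyl groups, one of them attached through C9. Next to it stands C6, with a methyl group and the carbonyl oxygen O8.

B: Which bonds change?

A: C9-C6 forms and C1-C9 breaks. O7-C1 rises to a double bond, and C6-O8 drops to a single bond.

B: And the class of the step?

A: As drawn, from left to right, this step is an alpha-ketol rearrangement of an alkoxide, a carbon group passing from the carbinol carbon to the carbonyl carbon.

B: How high would one expect the barrier to be from the structures alone?

A: The forecaster reasoned that a secondary alkyl group should migrate well. It expected the two methyl groups on C9 to stabilise partial positive character in the bridging position. It reasoned that the barrier should lie below that of a methyl shift and above that of a hydride or aryl shift. The forecaster thought the departure of one isopropyl group from C1 should push the shift along. The forecaster expected the medium to stabilise the localised alkoxide of the reactant somewhat more than the delocalised transition state, which should raise the barrier.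

B: And where should the step end?

A: The forecaster reasoned that the two sides should be very similar, with a tertiary alkoxide and a ketone on each. It expected the ketone at C1 flanked by an isopropyl group and a quaternary carbon to be more hindered than the methyl ketone of the reactant. The product should then be slightly less stable. The step should be close to thermoneutral and a little uphill.

B: Then to the calculation. What is the convention?

A: For this step, barriers are counted from the reactant at its lowest located minimum; unless something else is named they are given in electronic energy, in a conductor-like polarizable continuum model of water, at ωB97M-V/def2-TZVP//B3LYP-D3(BJ)/ma-def2-SVP (with p functions on hydrogen); the geometries were optimised in that medium too.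

B: How high is the saddle point?

A: The calculation finds a barrier of 21.6 kcal/mol in electronic energy above the reactant at its lowest located minimum at ωB97M-V/def2-TZVP//B3LYP-D3(BJ)/ma-def2-SVP (with p functions on hydrogen) in a conductor-like polarizable continuum model of water. On the height of the climb, the blind forecast of 24.0 kcal/mol for the barrier in electronic energy above the reactant at its lowest located minimum at ωB97M-V/def2-TZVP//B3LYP-D3(BJ)/ma-def2-SVP (with p functions on hydrogen) in a conductor-like polarizable continuum model of water was 2.4 kcal/mol too high.

B: What happens with zero-point energy?

A: With that term the climb stands at a barrier of 20.3 kcal/mol in electronic energy with zero-point energy above the reactant at its lowest located minimum at ωB97M-V/def2-TZVP//B3LYP-D3(BJ)/ma-def2-SVP (with p functions on hydrogen) in a conductor-like polarizable continuum model of water. Next comes a barrier of 20.2 kcal/mol in enthalpy above the reactant at its lowest located minimum at ωB97M-V/def2-TZVP//B3LYP-D3(BJ)/ma-def2-SVP (with p functions on hydrogen) in a conductor-like polarizable continuum model of water. The free energy brings a barrier of 20.3 kcal/mol in free energy (harmonic, 1 atm) above the reactant at its lowest located minimum at ωB97M-V/def2-TZVP//B3LYP-D3(BJ)/ma-def2-SVP (with p functions on hydrogen) in a conductor-like polarizable continuum model of water.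

B: What does the treatment of low modes after Grimme do?

A: It gives each vibration an entropy between that of a harmonic oscillator and that of a free rotor, the softer the vibration the closer to the rotor, while zero-point energy and enthalpy stay harmonic. This treatment gives a barrier of 20.3 kcal/mol in free energy (low modes after Grimme, 1 atm) above the reactant at its lowest located minimum at ωB97M-V/def2-TZVP//B3LYP-D3(BJ)/ma-def2-SVP (with p functions on hydrogen) in a conductor-like polarizable continuum model of water.

B: And the standard state?

A: Changing it, the calculation has a barrier of 20.3 kcal/mol in free energy (harmonic, 1 M) above the reactant at its lowest located minimum at ωB97M-V/def2-TZVP//B3LYP-D3(BJ)/ma-def2-SVP (with p functions on hydrogen) in a conductor-like polarizable continuum model of water. The low-mode treatment then stands at a barrier of 20.3 kcal/mol in free energy (low modes after Grimme, 1 M) above the reactant at its lowest located minimum at ωB97M-V/def2-TZVP//B3LYP-D3(BJ)/ma-def2-SVP (with p functions on hydrogen) in a conductor-like polarizable continuum model of water.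

B: What do other levels make of these geometries?

A: With the saddle point and the minima on both sides kept as optimised at B3LYP-D3(BJ)/ma-def2-SVP (with p functions on hydrogen), the barrier in electronic energy above the reactant at its lowest located minimum in a conductor-like polarizable continuum model of water comes to 15.9 kcal/mol at B3LYP-D3(BJ)/ma-def2-SVP (with p functions on hydrogen), 14.5 kcal/mol at B3LYP-D3(BJ)/def2-TZVP, 20.4 kcal/mol at ωB97X-D/def2-TZVP and 21.6 kcal/mol at ωB97M-V/def2-TZVP.

B: Where does the step lead?

A: The path ends with a -1.9 kcal/mol reaction energy in electronic energy between the minima at the two ends of the path at ωB97M-V/def2-TZVP//B3LYP-D3(BJ)/ma-def2-SVP (with p functions on hydrogen) in a conductor-like polarizable continuum model of water. The calculation also has a -3.2 kcal/mol reaction energy in electronic energy between the minima at the two ends of the path at B3LYP-D3(BJ)/ma-def2-SVP (with p functions on hydrogen) in a conductor-like polarizable continuum model of water. A third figure is a -1.9 kcal/mol reaction energy in electronic energy between the separate, relaxed molecules of the two sides at ωB97M-V/def2-TZVP//B3LYP-D3(BJ)/ma-def2-SVP (with p functions on hydrogen) in a conductor-like polarizable continuum model of water. The blind forecast of 2.0 kcal/mol for the reaction energy in electronic energy between the separate, relaxed molecules of the two sides at ωB97M-V/def2-TZVP//B3LYP-D3(BJ)/ma-def2-SVP (with p functions on hydrogen) in a conductor-like polarizable continuum model of water was 3.9 kcal/mol too high.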